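The step as drawn: `Fc1cc(F)cc([CH2:6][OH:4])c1.C[N:3]=[CH2:9]>>Fc1cc(F)cc([CH:6]=[O:4])c1.C[NH:3][CH3:9]`.

As drawn, from left to right, this step is an uncatalysed transfer of two hydrogens from an alcohol to an imine.

C6 is a methylene carbon joined to a benzene ring, to the hydroxyl oxygen O4 and to two hydrogens, one of them H6. O4 carries H4. The ring holds two fluorines, each meta to the ring carbon that bears C6. The partner is a small imine: N3 carries a methyl group and is double-bonded to C9, a methylene end with two hydrogens on it. H4 passes from O4 to N3: the O4-H4 bond breaks and the H4-N3 bond forms. H6 passes from C6 to C9: the H6-C6 bond breaks and the H6-C9 bond forms. The C6-O4 bond rises to a double bond, and the alcohol becomes an aldehyde whose carbon C6 bears the ring and one hydrogen. The C9-N3 bond drops to a single bond. C9 is now a methyl group, the second on N3, and the amine product is dimethylamine.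

Barriers are heights above the separated molecules; barriers are told in electronic energy, at B3LYP-D3(BJ)/def2-SVP; the geometries are those optimised in the gas phase, and a solvent model enters by single-point energies on them. The barrier of this step is 15.4 kcal/mol in the gas phase, 16.2 kcal/mol in a conductor-like polarizable continuum model of toluene: a change of +0.8 kcal/mol. Looking at all 167 counted steps of this class, a median shift of +0.8 kcal/mol is found, and a span of +0.4 kcal/mol to +1.1 kcal/mol for eight of ten; this step is one of the counted; it lies within that span. For a further step that belongs to this class, the class's rule gives that step's barrier in the conductor-like model of toluene as the one in the gas phase plus 0.8 kcal/mol, plus or minus 0.4 kcal/mol, the farthest that the span runs from its median; the margin tells how well the one medium's barrier can stand in for the other's, nothing on the continuum model's accuracy. Put to this step, the rule gives 15.4 kcal/mol plus 0.8 kcal/mol, or 16.2 kcal/mol: to the tenth the barrier computed in the conductor-like model of toluene; the barrier in the gas phase, left as it is, lies 0.8 kcal/mol from the value computed in the conductor-like model of toluene. B3LYP-D3(BJ)/def2-SVP puts this step's gas-phase barrier too low: on the same geometries ωB97M-V/def2-TZVP gives 26.2 kcal/mol.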